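`CO[c:1]1o[cH:5][cH:3][cH:9]1.C=CC(=O)[CH:6]=[CH2:2]`

Student: If a paper quotes one barrier for this cycloaddition, how far does that number depend on the level it was obtained at?

Tutor: Begin with the ring of atoms in which the bonds change. At the saddle point the reacting atoms C1, C9, C3, C5, C2 and C6 form a ring of six, and its shape is exo, with the enone partner s-cis. The furan `CO[c:1]1o[cH:5][cH:3][cH:9]1` brings C1, C9, C3 and C5; C1 is the ring carbon that carries the methoxy group, and C5 is the carbon on the other side of the ring oxygen. The dienone `C=CC(=O)[CH:6]=[CH2:2]` brings one of its two vinyl groups, C6 next to the carbonyl carbon and C2 as the methylene end. Reading across to the product `C=CC(=O)[C@H:6]1[C@@:1]2(OC)O[C@H:5]([CH:3]=[CH:9]2)[CH2:2]1`, two bonds form, C1-C6 and C5-C2. C6-C2 drops to a single bond, and so do C1-C9 and C3-C5, while C9-C3 rises to a double bond. The oxygen stays as a bridge between C1 and C5, and the second vinyl group is left untouched beside the carbonyl group.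

That much can be read from the drawings. How high does the saddle point lie, and what does each level make of it? Before any energy, the convention: the level is B3LYP-D3(BJ)/def2-SVP in the gas phase and the energies are given in electronic energy, unless something else is named; a barrier is counted from the separated molecules. The saddle point and the minima on both sides were optimised there, and every other level is a single point on those structures.

For the geometry's own level the calculation finds a 5.7 kcal/mol barrier in electronic energy above the separated molecules at B3LYP-D3(BJ)/def2-SVP in the gas phase. The product side comes with a reaction energy in electronic energy between the separate, relaxed molecules of the two sides at B3LYP-D3(BJ)/def2-SVP in the gas phase that comes to -13.7 kcal/mol.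

Now take the neighbour by name, the one written without the added term. It yields a 15.2 kcal/mol barrier in electronic energy above the separated molecules at B3LYP/def2-SVP//B3LYP-D3(BJ)/def2-SVP in the gas phase. As a shift, set against B3LYP-D3(BJ)/def2-SVP, B3LYP/def2-SVP//B3LYP-D3(BJ)/def2-SVP raises the barrier, counted from the separated molecules, by 9.5 kcal/mol, both in electronic energy in the gas phase. Its value for the whole step is a reaction energy in electronic energy between the separate, relaxed molecules of the two sides at B3LYP/def2-SVP//B3LYP-D3(BJ)/def2-SVP in the gas phase that comes to -4.5 kcal/mol.

Next, a level with a different name and a different basis set. Here the single points return an 8.5 kcal/mol barrier in electronic energy above the separated molecules at M06-2X/6-31G(d)//B3LYP-D3(BJ)/def2-SVP in the gas phase. In the comparison, set against B3LYP-D3(BJ)/def2-SVP, M06-2X/6-31G(d)//B3LYP-D3(BJ)/def2-SVP raises the barrier, counted from the separated molecules, by 2.8 kcal/mol, both in electronic energy in the gas phase. Alongside it stands a reaction energy in electronic energy between the separate, relaxed molecules of the two sides at M06-2X/6-31G(d)//B3LYP-D3(BJ)/def2-SVP in the gas phase that comes to -20.0 kcal/mol.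

One level remains. What does it say of the product side? The answer is a reaction energy in electronic energy between the separate, relaxed molecules of the two sides at PBE0-D3(BJ)/def2-TZVP//B3LYP-D3(BJ)/def2-SVP in the gas phase that comes to -18.1 kcal/mol. For the saddle point it has a 6.0 kcal/mol barrier in electronic energy above the separated molecules at PBE0-D3(BJ)/def2-TZVP//B3LYP-D3(BJ)/def2-SVP in the gas phase. Against the starting level, set against B3LYP-D3(BJ)/def2-SVP, PBE0-D3(BJ)/def2-TZVP//B3LYP-D3(BJ)/def2-SVP moves the barrier, counted from the separated molecules, by 0.2 kcal/mol, which counts as about the same, both in electronic energy in the gas phase.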